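`C[C:4](=[CH2:3])/[CH:9]=[CH:8]/Cl.COC(=O)[CH:5]=[CH2:1]`

I start with the bonds. C3-C5 forms. C8-C1 forms. Those are the two new bonds, and no bond is cut outright. Inside the diene, C3-C4 drops to a single bond and C9-C8 drops to a single bond, while C4-C9 rises to a double bond. In the other molecule, C5-C1 drops to a single bond.

Now the players. The diene is `[CH2:3]=[C:4](C)/[CH:9]=[CH:8]/Cl`. C4 carries the methyl group, C3 is its methylene end, and C8 carries the chlorine. The partner is `[CH2:1]=[CH:5]C(=O)OC`. C5 carries the ester group and C1 is the methylene end. I pair the ends as labelled: the methylene C3 goes to the ester-bearing C5, and the chlorine-bearing C8 goes to the methylene C1. That closes a cyclohexene, `COC(=O)[C@@H]1CC(C)=C[C@H](Cl)C1`.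

The reacting atoms C1, C5, C3, C4, C9 and C8 form a ring of six at the saddle point. The diene is s-cis there, and the approach is endo.

Good. The step is clear. Now my questions. How high is the barrier? And is there one number for it, or does it depend on how I ask?

I need a convention before I quote anything. Here it is: unless something else is named, an energy here is an electronic energy at ωB97M-V/def2-TZVP on geometries from B3LYP-D3(BJ)/def2-SVP in the gas phase, and a barrier is counted from the separated molecules.

With that fixed, the calculation finds a 17.3 kcal/mol barrier in electronic energy above the separated molecules at ωB97M-V/def2-TZVP//B3LYP-D3(BJ)/def2-SVP in the gas phase.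

I keep the geometries and change only the level. What does each one give? Side by side, with the saddle point and the minima on both sides kept as optimised at B3LYP-D3(BJ)/def2-SVP, the barrier in electronic energy above the separated molecules in the gas phase comes to 9.8 kcal/mol at B3LYP-D3(BJ)/def2-SVP, 10.0 kcal/mol at B3LYP-D3(BJ)/6-31G(d), 12.8 kcal/mol at M06-2X/6-31G(d), 12.0 kcal/mol at PBE0-D3(BJ)/def2-TZVP and 17.3 kcal/mol at ωB97M-V/def2-TZVP.

Next I take each shift against the geometry's own level. I begin with the other basis set: set against B3LYP-D3(BJ)/def2-SVP, B3LYP-D3(BJ)/6-31G(d)//B3LYP-D3(BJ)/def2-SVP moves the barrier, counted from the separated molecules, by 0.1 kcal/mol, which counts as about the same, both in electronic energy in the gas phase. Then a different functional: set against B3LYP-D3(BJ)/def2-SVP, M06-2X/6-31G(d)//B3LYP-D3(BJ)/def2-SVP raises the barrier, counted from the separated molecules, by 3.0 kcal/mol, both in electronic energy in the gas phase. Then one further functional: set against B3LYP-D3(BJ)/def2-SVP, PBE0-D3(BJ)/def2-TZVP//B3LYP-D3(BJ)/def2-SVP raises the barrier, counted from the separated molecules, by 2.1 kcal/mol, both in electronic energy in the gas phase.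

Same saddle point, several numbers. I note them and pass no verdict.

The surroundings come at the end. What does a continuum do to this barrier? I go through the models one at a time. Going from the gas phase to a conductor-like polarizable continuum model of acetonitrile at B3LYP-D3(BJ)/def2-SVP, in electronic energy, moves the barrier, counted from the separated molecules, by 0.5 kcal/mol, which counts as about the same. Going from the gas phase to the SMD (solvation model based on density) continuum model of acetonitrile at B3LYP-D3(BJ)/def2-SVP, in electronic energy, moves the barrier, counted from the separated molecules, by 0.0 kcal/mol, which counts as about the same.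

Two models remain, and I go on in the same way. Going from the gas phase to a conductor-like polarizable continuum model of toluene at B3LYP-D3(BJ)/def2-SVP, in electronic energy, moves the barrier, counted from the separated molecules, by 0.3 kcal/mol, which counts as about the same. Going from the gas phase to the SMD (solvation model based on density) continuum model of toluene at B3LYP-D3(BJ)/def2-SVP, in electronic energy, moves the barrier, counted from the separated molecules, by 0.3 kcal/mol, which counts as about the same.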